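Two six-membered sulfur rings stand side by side: `COC(=O)[C:6]1=[CH:1][CH:5]=[CH:7][CH2:8][S:2]1`, the methoxycarbonyl member, and `F[C:6]1=[CH:1][CH:5]=[CH:7][CH2:8][S:2]1`, the fluoro member. In each, S2 is bonded to the ring methylene carbon C8 and to the alkene carbon C6. Double bonds join C6 to C1 and C5 to C7. C6 carries the group that varies, and nothing else differs.

What happens to these rings? The reaction as drawn for the first is `COC(=O)[C:6]1=[CH:1][CH:5]=[CH:7][CH2:8][S:2]1>>COC(=O)[C:6](/[CH:1]=[CH:5]\[CH:7]=[CH2:8])=[S:2]`. S2-C8 breaks, and the ring opens to a chain with a methylene end at C8. S2-C6 rises to a double bond. C8-C7 and C5-C1 rise to double bonds as well, while C7-C5 and C1-C6 drop to single bonds. The fluoro ring is drawn opening in the same way. The varied group sits one bond away from S2, an end of the breaking bond, on the carbon that ends up doubly bonded to sulfur.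

What should such a group do to the barrier? The forecaster reasoned that the ester group would conjugate with the thiocarbonyl growing at C6. It thought this conjugation would spread the shift of electron density and lower the barrier. Fluorine on that carbon was expected to put its lone pairs in repulsive contact with those of sulfur. The forecaster judged that the fluoro ring would be reluctant to develop the thiocarbonyl. The forecaster concluded that the methoxycarbonyl member would have the lower barrier, and it guessed a definite gap between the two.

Unless the sentence names something else, read every energy as electronic energy at ωB97M-V/def2-TZVP on geometries from B3LYP-D3(BJ)/def2-SVP in the gas phase and every barrier as measured from the reactant at its lowest located minimum. For the order of the two members, the blind forecast that the methoxycarbonyl member would have the lower barrier does not hold: the barrier in electronic energy above the reactant at its lowest located minimum at ωB97M-V/def2-TZVP//B3LYP-D3(BJ)/def2-SVP in the gas phase for the fluoro member, 28.3 kcal/mol, is lower than that for the methoxycarbonyl member, 35.8 kcal/mol. On the size of the gap, the blind forecast of 2.5 kcal/mol for the gap by which the methoxycarbonyl member would lie below the other, both barriers taken in electronic energy above the reactant at its lowest located minimum at ωB97M-V/def2-TZVP//B3LYP-D3(BJ)/def2-SVP in the gas phase, came out 10.0 kcal/mol too large. With the fluoro group in place of the methoxycarbonyl group on C6, the barrier in electronic energy above the reactant at its lowest located minimum at ωB97M-V/def2-TZVP//B3LYP-D3(BJ)/def2-SVP in the gas phase of the fluoro member lies 7.5 kcal/mol below that of the methoxycarbonyl member.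

What do the two saddle points look like? The bond orders are of Wiberg's kind, in the IAO basis and the charges are IAO charges, at B3LYP-D3(BJ)/def2-SVP. How far along the path does each one stand? The transition state is late in both members.

The charges come one end of the breaking S2-C8 bond at a time. At the end bonded to C6, the charge on S2 at the transition state of the fluoro member, -0.04 e, is more negative than that at the transition state of the methoxycarbonyl member, -0.01 e. At the other end of the bond, the charge on C8 at the transition state of the methoxycarbonyl member, -0.21 e, and that at the transition state of the fluoro member, -0.19 e, are about the same.

Where does each opening end, once the chain has formed? The reaction energy in electronic energy between the reactant and the product, each at its lowest located minimum at ωB97M-V/def2-TZVP//B3LYP-D3(BJ)/def2-SVP in the gas phase for the methoxycarbonyl member, 25.3 kcal/mol, is higher than that for the fluoro member, 10.7 kcal/mol.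

How far does the difference between the members hang on the method? The barrier in electronic energy above the reactant at its lowest located minimum at B3LYP-D3(BJ)/def2-SVP in the gas phase for the fluoro member, 20.8 kcal/mol, is lower than that for the methoxycarbonyl member, 28.5 kcal/mol.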